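In `CO[B:8](OC)[CH2:4][C:1](c1cccc(C#N)c1)=[O:3]>>CO[B:8](OC)[O:3][C:1](c1cccc(C#N)c1)=[CH2:4]`, B8-O3 forms and B8-C4 breaks. The step drawn here, read from left to right, is a 1,3-shift of boron from carbon to oxygen in an alpha-boryl ketone.

The reactant is a ketone. C1 is its carbonyl carbon, double-bonded to O3 and joined to an aryl ring and to C4. That ring is a benzene ring with a cyano group meta to the carbon that holds C1. C4 is a methylene carbon with two hydrogen atoms, and it stands between C1 and B8. B8 has three bonds as drawn: one to C4 and one to the oxygen of each of two methoxy groups. In the reactant the four reacting atoms form the chain O3, C1, C4, B8, and O3 has no bond to B8.

The product is an isomer of the reactant, with the same atoms in a new connection. It is an alkene: C4 is now a terminal methylene carbon, double-bonded to C1. C1 holds the aryl ring and O3. O3 bridges C1 and B8, and B8 has three bonds to oxygen: one to O3 and one to each methoxy oxygen. B8 has no bond to carbon in this structure. The chain of reacting atoms now reads C4, C1, O3, B8, with boron at the oxygen end.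

Four bonds change in this one step. B8-O3 forms and B8-C4 breaks, as said. C4-C1 rises to a double bond, and C1-O3 drops to a single bond. Neither structure carries a formal charge, and boron has three bonds on both sides of the arrow. The two methoxy groups stay on B8, the two hydrogen atoms stay on C4, and the aryl ring stays on C1. The cyano group stands on the ring at both ends of the step, away from the four reacting atoms B8, C4, C1 and O3.

How far a bond has come means the share that it has made of its change in Wiberg bond order between the path's two ends; energies are electronic, at B3LYP-D3(BJ)/def2-SVP, in the gas phase, counted from the minimum at the reactant end of the path. 30.0 kcal/mol is the barrier, -9.3 kcal/mol the reaction energy. The saddle point has B8-O3 at 1.60 Å (bond order 0.63) and B8-C4 at 1.89 Å (bond order 0.50). At the saddle point the two forming and breaking bonds have come 52% of their way on the mean; its class, 32 steps computed alike, has a median of 52%, with eight of ten from 50% to 54%: this step lies inside that span. Halved at the median of their reaction energies, -14.0 kcal/mol, these steps show a median of 51% at the saddle points of the more downhill half and of 52% in the other half: within a point of each other: in this class the two halves do not part; this step is of the less downhill half. Beside two other classes computed alike, from the most downhill on, each with its median reaction energy and the median of how far the bonds have come at its saddle points: a hydride shift from boron to carbon in the Lewis adduct of a borane and a carbonyl compound, 85 steps: -37.5 kcal/mol, 10%; this step's class, 32 steps: -14.0 kcal/mol, 52%; a loss of dihydrogen from a five-membered ring (a 1,4-elimination across the ring), 159 steps: +9.0 kcal/mol, 47%. Within 2 points of the median of this step's class: there lie eight of ten or more of its steps, and so much a next step of the class has to allow for.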